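On the reactant side as drawn there are two molecules: ethyl azide, a chain of three nitrogens hanging on an ethyl group, and a terminal alkene whose inner carbon carries a methyl and an ethyl group.

`CC[N:2]=[N+:4]=[N-:7].CC[C:3](C)=[CH2:1]>>CC[N:2]1[N:4]=[N:7][C@@:3](C)(CC)[CH2:1]1`

The product is a ring of five atoms, three nitrogens and two carbons. Two bonds form, N2-C1 and N7-C3, and the alkene double bond and the N2-N4 double bond are drawn single in the product. In the calculation at the reactant end of the path the two partners lie side by side in one complex.

Bond by bond, the Wiberg order (IAO basis, at B3LYP-D3(BJ)/def2-SVP) at the reactant end of the path, then at the transition state, then at the product end: N2-C1 0.00, 0.33, 0.98; N7-C3 0.00, 0.33, 0.95; N2-N4 1.55, 1.43, 1.16; C1-C3 1.91, 1.53, 0.98; N4-N7 2.29, 2.09, 1.80.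

Over the bonds that form or break (N2-C1 and N7-C3), and not over those that only change their order, the synchronicity at the transition state comes to 0.99; at 1 all of them would have gone through the same share of their change in bond order.

N7-C3 joins the far nitrogen of the azide to the alkene carbon that bears the methyl and ethyl groups. The transition state has a single imaginary frequency of 397i cm-1; of the stretching of the two forming bonds in that mode N7-C3 makes up the largest share, 54%.

Again reactant end, transition state, product end of the path: the labelled atoms' IAO charges, at B3LYP-D3(BJ)/def2-SVP, in e: N2 -0.29, -0.20, -0.11; N4 0.33, 0.18, -0.03; N7 -0.21, -0.19, -0.22; C1 -0.33, -0.26, -0.17; C3 0.04, 0.02, 0.11.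

N4 is the middle nitrogen of the azide, drawn with a formal positive charge and held between the nitrogen on the ethyl group and the terminal nitrogen. The computed charges show that on the way to the transition state N4 has become more negative by 0.15 e: the largest such shift among the labelled atoms.

Of the whole shift in charge on the labelled atoms the larger part lies after the transition state.

N4 keeps both of its nitrogen neighbours in the ring, where it is drawn neutral. Reactant end of the path, transition state, product end: in that order, the sum of the Wiberg orders of the changing bonds that end at one atom: N4 (N2-N4 and N4-N7): 3.84, 3.52, 2.96, the transition state's neither the lowest nor the highest of the three by as much as 0.10.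

For the closing of the ring at N2-C1 and N7-C3 the calculation finds a 21.5 kcal/mol barrier in electronic energy above the separated molecules at ωB97M-V/def2-TZVP//B3LYP-D3(BJ)/def2-SVP in the gas phase.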